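`C1COC([C@@H:1]([O:9][CH:5]=[CH2:6])[CH:4]=[CH2:3])O1`

Six atoms carry all the change here: C1, O9, C5, C6, C3 and C4. In the reactant `C1COC([C@@H:1]([O:9][CH:5]=[CH2:6])[CH:4]=[CH2:3])O1` they stand in an open chain. C1 bears the dioxolane ring, the vinyl group C4=C3 and the oxygen O9, and O9 in turn bears the vinyl group C5=C6. The two ends of the chain, C6 and C3, are both terminal methylene carbons.

What has to happen to reach `C1COC(/[CH:1]=[CH:4]/[CH2:3][CH2:6][CH:5]=[O:9])O1`? C6-C3 forms, O9-C1 breaks. C5-O9 rises to a double bond, which gives the aldehyde, and C1-C4 rises to a double bond next to the dioxolane. C6-C5 drops to a single bond, and C4-C3 drops to a single bond too. The dioxolane itself is untouched. At the saddle point the reacting atoms form a ring of six atoms, in a chair shape.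

That much can be read from the drawings. How high does the saddle point lie above the reactant? A number answers this only once its convention is fixed: barriers are counted from the reactant at its lowest located minimum; unless something else is named they are given in electronic energy, in the gas phase, at B3LYP-D3(BJ)/def2-SVP. The geometry's own level yields a barrier of 24.8 kcal/mol in electronic energy above the reactant at its lowest located minimum at B3LYP-D3(BJ)/def2-SVP in the gas phase. On the far side of the step stands a reaction energy of -18.4 kcal/mol in electronic energy between the separate, relaxed molecules of the two sides at B3LYP-D3(BJ)/def2-SVP in the gas phase.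

A sceptic now asks how far these values belong to the level that produced them. The saddle point and the minima on both sides were optimised once; every further level is a single point on those structures.

What does the other basis set do under the same functional name? A single point there returns a barrier of 24.3 kcal/mol in electronic energy above the reactant at its lowest located minimum at B3LYP-D3(BJ)/def2-TZVP//B3LYP-D3(BJ)/def2-SVP in the gas phase. As for the shift, set against B3LYP-D3(BJ)/def2-SVP, B3LYP-D3(BJ)/def2-TZVP//B3LYP-D3(BJ)/def2-SVP moves the barrier, counted from the reactant at its lowest located minimum, by 0.5 kcal/mol, which counts as about the same, both in electronic energy in the gas phase. The products come out with a reaction energy of -18.0 kcal/mol in electronic energy between the separate, relaxed molecules of the two sides at B3LYP-D3(BJ)/def2-TZVP//B3LYP-D3(BJ)/def2-SVP in the gas phase.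

And the next level in the row? It assigns the step a barrier of 30.3 kcal/mol in electronic energy above the reactant at its lowest located minimum at ωB97X-D/6-311+G(d,p)//B3LYP-D3(BJ)/def2-SVP in the gas phase. Set against B3LYP-D3(BJ)/def2-SVP, ωB97X-D/6-311+G(d,p)//B3LYP-D3(BJ)/def2-SVP raises the barrier, counted from the reactant at its lowest located minimum, by 5.5 kcal/mol, both in electronic energy in the gas phase. Beside it stands a reaction energy of -20.4 kcal/mol in electronic energy between the separate, relaxed molecules of the two sides at ωB97X-D/6-311+G(d,p)//B3LYP-D3(BJ)/def2-SVP in the gas phase.

One level remains to be asked. For the step as a whole it has a reaction energy of -18.1 kcal/mol in electronic energy between the separate, relaxed molecules of the two sides at ωB97M-V/def2-TZVP//B3LYP-D3(BJ)/def2-SVP in the gas phase. For the saddle point the calculation finds a barrier of 31.1 kcal/mol in electronic energy above the reactant at its lowest located minimum at ωB97M-V/def2-TZVP//B3LYP-D3(BJ)/def2-SVP in the gas phase. Set against B3LYP-D3(BJ)/def2-SVP, ωB97M-V/def2-TZVP//B3LYP-D3(BJ)/def2-SVP raises the barrier, counted from the reactant at its lowest located minimum, by 6.4 kcal/mol, both in electronic energy in the gas phase.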